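`C[C:6](=[O:9])[C@H:3](C1CCC1)[SiH:8](C)C>>C/[C:6]([O:9][SiH:8](C)C)=[CH:3]\C1CCC1`

`C[C:6](=[O:9])[C@H:3](c1ccccn1)[SiH:8](C)C>>C/[C:6]([O:9][SiH:8](C)C)=[CH:3]\c1ccccn1`

The pair shown is made of two reactions of a single class: from left to right as drawn, a 1,3-shift of a silyl group from carbon to oxygen each time.

A single group changes between the two: C3 bears a cyclobutyl group in the cyclobutyl member and a 2-pyridyl group in the 2-pyridyl member. The cyclobutyl group is a four-membered carbon ring; the 2-pyridyl group is a six-membered ring with one nitrogen, attached through the ring carbon next to that nitrogen. Left-hand side, each member: a methyl ketone, with C6 as the carbonyl carbon and O9 as its oxygen. C3 is bonded to C6 and carries the dimethylsilyl group through Si8, plus one hydrogen and the varied group. Right-hand side, each member: a silyl enol ether, with Si8 on O9. Bond changes, identical in both members: Si8-O9 is the new bond, and Si8-C3 is gone. As drawn, C3-C6 rises to a double bond and C6-O9 drops to a single bond. The varied group is bonded directly to C3, an atom whose bonds change: on the left-hand side to the carbon that holds Si8, on the right-hand side to one end of the C3-C6 double bond.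

Either member's reaction energy is a difference between the reactant and the product, each at its lowest located minimum: right-hand side less left-hand side; neither the kind of energy nor the medium changes: each number is an electronic reaction energy in the gas phase; two reaction energies within 1.0 kcal/mol of each other are too close to call; otherwise the more negative one is named as the lower; structures are not part of the comparison: reactants and products are those optimised at B3LYP-D3(BJ)/def2-SVP for both levels.

The cyclobutyl member's reaction energy at B3LYP/def2-SVP amounts to -10.1 kcal/mol, the 2-pyridyl member's to -13.3 kcal/mol; the difference comes to 3.2 kcal/mol, and the lower value belongs to the 2-pyridyl member.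

At B3LYP-D3(BJ)/def2-SVP the reaction energy of the cyclobutyl member is -6.2 kcal/mol and that of the 2-pyridyl member -9.7 kcal/mol; the 2-pyridyl member's reaction energy is the lower of the two, by 3.5 kcal/mol.

The difference, the 2-pyridyl member's reaction energy less the cyclobutyl member's, is what a formal exchange would cost or give: the 2-pyridyl member's reaction forwards together with the cyclobutyl member's backwards.

From B3LYP/def2-SVP to B3LYP-D3(BJ)/def2-SVP, +3.9 kcal/mol is the shift of the cyclobutyl member's reaction energy and +3.6 kcal/mol that of the 2-pyridyl member's; the difference was -3.2 kcal/mol and becomes -3.5 kcal/mol: a change of 0.3 kcal/mol.

Within the class (196 counted pairs from 185 reactions), 0.6 kcal/mol is the median size of a difference's change, 1.4 kcal/mol that of a reaction energy's shift; in eight pairs out of ten the change is 1.4 kcal/mol or less; of 156 pairs with a lower member at B3LYP/def2-SVP, that member is still the lower at B3LYP-D3(BJ)/def2-SVP in 135, the other one in none, and the call is too close in 21; that count includes this pair.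

If the pair is a new one of this class, the difference at B3LYP/def2-SVP is kept as the estimate at B3LYP-D3(BJ)/def2-SVP, with 1.4 kcal/mol either way covering eight cases out of ten; the lower member stays the lower in 135 of 156 pairs that can be ranked; the 0.6 kcal/mol of a difference compares with 1.4 kcal/mol for a reaction energy on its own: at least double; agreement between the two settings is counted; the accuracy of either level is a separate matter.

The rule, applied to this pair, misses by 0.3 kcal/mol, within the 1.4 kcal/mol allowed; the ranking is the same both times: the 2-pyridyl member lies lower at B3LYP/def2-SVP and at B3LYP-D3(BJ)/def2-SVP.

How often such an estimate holds was counted on some computed cases of the class; for further cases it may hold less often.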